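Which bonds have to be made, and which broken, to get across `C/[N+:5]([CH2-:9])=[CH:6]/[C:3](C)=O.CO[CH:4]=[CH2:2]>>CO[C@@H:4]1[C@@H:6]([C:3](C)=O)[N:5](C)[CH2:9][CH2:2]1`? Two bonds form, C6-C4 and C9-C2, and the drawing has no bond that breaks. C4-C2 drops to a single bond, and the carbon-nitrogen double bond at N5 is drawn single on the product side.

As drawn, from left to right, this step is a 1,3-dipolar cycloaddition of an azomethine ylide to an alkene.

What are the two molecules on the left? The ylide is `[CH2-:9]/[N+:5](C)=[CH:6]\[C:3](C)=O`: N5 carries a methyl group and the positive formal charge, and the negative formal charge stands on C9. The alkene is `C=COC`, methyl vinyl ether.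

What sits at the four carbons that take up the new bonds? C6 carries one hydrogen and an acetyl group, joined through its carbonyl carbon C3. C4 carries one hydrogen and the methoxy group. C9 and C2 are both methylene ends.

What stands on the right? The product `CO[C@H:4]1[CH2:2][CH2:9][N:5](C)[C@@H:6]1[C:3](C)=O` is a neutral pyrrolidine, a saturated ring of five atoms, one of them nitrogen. The formal charges of the ylide are gone. C4 and C6 are stereocentres, each drawn with a set configuration.

All energies are electronic energies in the gas phase; both levels are run on one set of geometries, from B3LYP-D3(BJ)/def2-SVP; reaction energies are differences between the separate, relaxed molecules of the two sides.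

At B3LYP-D3(BJ)/def2-SVP this step's reaction energy is -48.1 kcal/mol; at ωB97M-V/def2-TZVP it is -54.4 kcal/mol; the shift is -6.3 kcal/mol.

Over 449 counted steps of this class, the shift has a median of -6.9 kcal/mol, eight of ten from -8.5 kcal/mol to -5.0 kcal/mol; among those counted, this step lies inside that span.

Given a further step of the class, the class's rule gives that step's reaction energy at ωB97M-V/def2-TZVP as the one at B3LYP-D3(BJ)/def2-SVP less 6.9 kcal/mol, with a margin of 1.9 kcal/mol, as far as that span reaches from the median; the margin is on the shift between the two levels alone, not on how accurate either level is.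

On this step: -48.1 kcal/mol less 6.9 kcal/mol gives -55.0 kcal/mol; the calculation at ωB97M-V/def2-TZVP has -54.4 kcal/mol; the difference, 0.6 kcal/mol, is inside the margin.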